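`CC(=O)[C:11]1=[CH:3][C@H:1]2[CH:7]=[C:6](C)[C@@H:9]1[O:10][C:4]2=O`

Start with the bonds: C1-C4 and C9-O10 have to break, and none has to form, in the reaction as drawn, `CC(=O)[C:11]1=[CH:3][C@H:1]2[CH:7]=[C:6](C)[C@@H:9]1[O:10][C:4]2=O>>CC(=O)[c:11]1[cH:9][c:6](C)[cH:7][cH:1][cH:3]1.O=[C:4]=[O:10]`. Look at what leaves. C4 departs with O10 and with its own carbonyl oxygen, and O10-C4 rises to a double bond in the carbon dioxide. What remains? A benzene ring that carries an acetyl group and a methyl group.

As drawn, from left to right, this step is a retro-Diels-Alder loss of carbon dioxide from the bicyclic adduct of a 2-pyrone and an alkyne.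

What is open here? How high is the barrier of this step? And when you say "the barrier", which number do you mean, given that one saddle point can be quoted in several ways?

Let us fix a starting point. The level is ωB97M-V/def2-TZVP//B3LYP-D3(BJ)/def2-SVP in the gas phase and the energies are given in electronic energy, unless something else is named; a barrier is counted from the reactant at its lowest located minimum. For this saddle point, the calculation gives a 21.6 kcal/mol barrier in electronic energy above the reactant at its lowest located minimum at ωB97M-V/def2-TZVP//B3LYP-D3(BJ)/def2-SVP in the gas phase.

Now walk through the kinds of energy, one at a time. Zero-point energy is the vibrational energy that a molecule keeps even at absolute zero. Include it and you have a 19.7 kcal/mol barrier in electronic energy with zero-point energy above the reactant at its lowest located minimum at ωB97M-V/def2-TZVP//B3LYP-D3(BJ)/def2-SVP in the gas phase. Next comes enthalpy, with a 19.9 kcal/mol barrier in enthalpy above the reactant at its lowest located minimum at ωB97M-V/def2-TZVP//B3LYP-D3(BJ)/def2-SVP in the gas phase. What about free energy? Here you find a 19.6 kcal/mol barrier in free energy (harmonic, 1 atm) above the reactant at its lowest located minimum at ωB97M-V/def2-TZVP//B3LYP-D3(BJ)/def2-SVP in the gas phase. Does the treatment of the low modes matter? With the Grimme treatment, the step has a 19.6 kcal/mol barrier in free energy (low modes after Grimme, 1 atm) above the reactant at its lowest located minimum at ωB97M-V/def2-TZVP//B3LYP-D3(BJ)/def2-SVP in the gas phase. And the standard state? The harmonic treatment there gives a 19.6 kcal/mol barrier in free energy (harmonic, 1 M) above the reactant at its lowest located minimum at ωB97M-V/def2-TZVP//B3LYP-D3(BJ)/def2-SVP in the gas phase. The Grimme treatment gives a 19.6 kcal/mol barrier in free energy (low modes after Grimme, 1 M) above the reactant at its lowest located minimum at ωB97M-V/def2-TZVP//B3LYP-D3(BJ)/def2-SVP in the gas phase.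

What does another level of theory do to the same saddle point? Keeping the structures of the saddle point and of the minima on both sides as B3LYP-D3(BJ)/def2-SVP gave them, the barrier in electronic energy above the reactant at its lowest located minimum in the gas phase is 17.2 kcal/mol at B3LYP-D3(BJ)/def2-SVP, 21.8 kcal/mol at M06-2X/6-311+G(d,p), 22.0 kcal/mol at M06-2X/def2-TZVP, 22.1 kcal/mol at ωB97X-D/def2-SVP and 21.6 kcal/mol at ωB97M-V/def2-TZVP. Take the shifts one at a time. Going from B3LYP-D3(BJ)/def2-SVP to M06-2X/6-311+G(d,p)//B3LYP-D3(BJ)/def2-SVP, in electronic energy in the gas phase, raises the barrier, counted from the reactant at its lowest located minimum, by 4.6 kcal/mol. Staying with that functional, going from B3LYP-D3(BJ)/def2-SVP to M06-2X/def2-TZVP//B3LYP-D3(BJ)/def2-SVP, in electronic energy in the gas phase, raises the barrier, counted from the reactant at its lowest located minimum, by 4.8 kcal/mol. For the remaining functional, going from B3LYP-D3(BJ)/def2-SVP to ωB97X-D/def2-SVP//B3LYP-D3(BJ)/def2-SVP, in electronic energy in the gas phase, raises the barrier, counted from the reactant at its lowest located minimum, by 4.9 kcal/mol.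

What about a surrounding medium? Going from the gas phase to a conductor-like polarizable continuum model of acetonitrile at B3LYP-D3(BJ)/def2-SVP, in electronic energy, lowers the barrier, counted from the reactant at its lowest located minimum, by 1.1 kcal/mol. Alongside that, going from the gas phase to the SMD (solvation model based on density) continuum model of acetonitrile at B3LYP-D3(BJ)/def2-SVP, in electronic energy, lowers the barrier, counted from the reactant at its lowest located minimum, by 1.1 kcal/mol. Now turn to the other solvent. Going from the gas phase to a conductor-like polarizable continuum model of toluene at B3LYP-D3(BJ)/def2-SVP, in electronic energy, moves the barrier, counted from the reactant at its lowest located minimum, by 0.6 kcal/mol, which counts as about the same. Beside it, going from the gas phase to the SMD (solvation model based on density) continuum model of toluene at B3LYP-D3(BJ)/def2-SVP, in electronic energy, moves the barrier, counted from the reactant at its lowest located minimum, by 0.5 kcal/mol, which counts as about the same.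

Where does the step lead?

The step has a reaction energy of -52.5 kcal/mol in electronic energy between the minima at the two ends of the path at B3LYP-D3(BJ)/def2-SVP in the gas phase.

It also has a reaction energy of -47.1 kcal/mol in electronic energy between the minima at the two ends of the path at ωB97M-V/def2-TZVP//B3LYP-D3(BJ)/def2-SVP in the gas phase.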